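`Cl/[CH:8]=[CH:7]/[CH:6]=[CH2:3].CC(C)[CH:2]=[O:5]>>CC(C)[C@@H:2]1[CH2:3][CH:6]=[CH:7][C@H:8](Cl)[O:5]1`

`Cl/[CH:8]=[CH:7]/[CH:6]=[CH2:3].C1CC1[CH:2]=[O:5]>>Cl[C@H:8]1[CH:7]=[CH:6][CH2:3][C@@H:2](C2CC2)[O:5]1`

Taken from left to right as drawn, the one reaction is a hetero-Diels-Alder reaction of a diene with a heterodienophile and so is the other.

The isopropyl member and the cyclopropyl member share the same chlorinated diene on the left-hand side, with chlorine on C8 and a methylene end at C3. Beside it stands an aldehyde in each case, with a carbon-oxygen double bond between C2 and O5. The right-hand side of each reaction is one molecule, built around a six-membered ring of C2, C3, C6, C7, C8 and O5. Two new bonds close this ring: C3-C2 forms between the methylene end of the diene and the aldehyde carbon, and C8-O5 forms between the chlorine-bearing carbon and the aldehyde oxygen. The double bonds C3-C6, C7-C8 and C2-O5 of the left-hand side are gone, and each drops to a single bond. C6-C7 rises to a double bond. The one group changed from member to member is the group on C2: isopropyl in the isopropyl member, cyclopropyl in the cyclopropyl member. On the left-hand side this group is attached to the aldehyde carbon C2. On the right-hand side it is attached to the same atom, now a ring carbon bonded to C3 and O5. In both members, it sits directly on an atom whose bonds change.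

Neither the kind of energy nor the medium changes: each number is an electronic reaction energy in the gas phase; right-hand side less left-hand side, taken between the separate, relaxed molecules of the two sides: that is either member's reaction energy; lower means more negative or less positive, and a lower member is named only where the two differ by more than 1.0 kcal/mol; the same structures, those optimised at B3LYP-D3(BJ)/def2-SVP, are used at both levels.

At B3LYP-D3(BJ)/def2-SVP, -29.7 kcal/mol is computed as the reaction energy of the isopropyl member, -27.4 kcal/mol as that of the cyclopropyl member; the difference comes to 2.3 kcal/mol, and the lower value belongs to the isopropyl member.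

The isopropyl member has a reaction energy of -21.8 kcal/mol at B3LYP-D3(BJ)/def2-TZVP, the cyclopropyl member one of -20.2 kcal/mol; the isopropyl member's reaction energy is the lower of the two, by 1.6 kcal/mol.

The cyclopropyl member's reaction energy less the isopropyl member's equals the energy of an exchange on paper, in which the cyclopropyl member's reaction runs forwards and the isopropyl member's backwards.

On going from B3LYP-D3(BJ)/def2-SVP to B3LYP-D3(BJ)/def2-TZVP the reaction energy of the isopropyl member shifts by +7.9 kcal/mol, the one of the cyclopropyl member by +7.2 kcal/mol; the difference between the two changes by 0.7 kcal/mol, from +2.3 kcal/mol to +1.6 kcal/mol.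

For this class the count runs over 527 pairs, which draw on 530 reactions: signs aside, the median is 6.7 kcal/mol for a reaction energy's shift and 0.4 kcal/mol for a difference's change, and 1.0 kcal/mol bounds the change in eight pairs out of ten; 381 pairs can be ranked at B3LYP-D3(BJ)/def2-SVP, and at B3LYP-D3(BJ)/def2-TZVP the ranking is unchanged in 360, reversed in 2 and lost, as too close, in 19; this pair was itself counted.

If the pair is a new one of this class, the difference at B3LYP-D3(BJ)/def2-SVP serves as the estimate at B3LYP-D3(BJ)/def2-TZVP, to within 1.0 kcal/mol eight times out of ten; of the 381 ranked pairs the ranking survives in 360; for a single reaction energy the median shift is 6.7 kcal/mol, two times the difference's 0.4 kcal/mol or more; whether either level is right in itself, these counts do not say.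

Held against that rule, this pair's difference changes by 0.7 kcal/mol, within the rule's 1.0 kcal/mol; the isopropyl member stays the lower member, at B3LYP-D3(BJ)/def2-SVP and at B3LYP-D3(BJ)/def2-TZVP.

How often such an estimate holds was counted on some computed cases of the class; for further cases it may hold less often.

With the geometries unchanged, a better level, ωB97M-V/def2-TZVP, gives reaction energies of -28.7 kcal/mol for the isopropyl member and -27.5 kcal/mol for the cyclopropyl member.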